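Which bonds must be made and which broken, by atom label, in `CO[C:9]1=[CH:1][C@H:4](c2ccncc2)[C:3]1=O>>CO[C:9](/[CH:1]=[CH:4]/c1ccncc1)=[C:3]=O`?

As drawn, from left to right, this step is an electrocyclic ring opening of a cyclobutenone to a vinylketene.

C3-C4 is the bond that breaks, and no two atoms that are unbonded on the left become bonded on the right. The new connections are changes of bond type between atoms that are already joined: C3-C9 rises to a double bond, C1-C4 rises to a double bond, and C9-C1 drops to a single bond.

The molecule on the left is a four-membered carbocycle with C9, C1, C4 and C3 as its ring atoms, a double bond between C9 and C1, and a ketone at C3. The molecule on the right is an open chain. In it, C3 is the central carbon of the ketene unit, with double bonds to C9 and to oxygen.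

A methoxy group sits on C9. A pyridyl group, joined through the ring carbon opposite its nitrogen, sits on C4. On the left, C4 is a stereocentre that bears one hydrogen. On the right, C4 is an alkene carbon, and the pyridyl group and C9 are drawn trans across the double bond between C1 and C4.

The two reaction energies told here are taken between the minima at the two ends of the path, as the product side's energy less the reactant side's; throughout this class one molecule becomes another; geometries, harmonic frequencies and energies are all computed at B3LYP-D3(BJ)/def2-SVP in the gas phase.

The correction of this step is -1.0 kcal/mol: its reaction energy is 6.6 kcal/mol in electronic energy and 5.6 kcal/mol with zero-point energy.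

The correction is a change in zero-point energy, the energy that every vibration keeps even at absolute zero: as many molecules leave as entered, and what changes is how stiff the vibrations are.

Over all 550 computed steps in which one molecule becomes another, whatever their class, none larger than 23 non-hydrogen atoms, around a median of +0.3 kcal/mol, four in five of the corrections lie from -1.0 kcal/mol to +2.1 kcal/mol; for a step whose class is not counted, that gives: the electronic reaction energy as it stands, margin 1.8 kcal/mol.

For the 127 steps counted in this class alone the correction has a median of -0.9 kcal/mol and spans -1.3 kcal/mol to -0.5 kcal/mol in four cases of five; this step's own correction lies inside that range.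

For a further step of the class: take 0.9 kcal/mol off its electronic reaction energy to obtain the one with zero-point energy; margin 0.4 kcal/mol, as far as that range reaches from the median; a margin here is on the correction alone, not on the reaction energy's own accuracy.

Here the rule by the count of molecules leaves 6.6 kcal/mol as it stands, and the calculation gives 5.6 kcal/mol: a gap of 1.0 kcal/mol, inside that rule's margin of 1.8 kcal/mol.

The class's rule on this step: 6.6 kcal/mol less 0.9 kcal/mol gives 5.7 kcal/mol, 0.1 kcal/mol from the computed 5.6 kcal/mol, inside the class's margin of 0.4 kcal/mol; here the class's rule comes nearer.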